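Start with what sits at the reacting atoms in `C[S@:1](=[O:4])[S:3][CH2:2]c1ccc(C(F)(F)F)cc1>>C[S:1][OH:4].FC(F)(F)c1ccc([CH:2]=[S:3])cc1`. S1 carries a methyl group, a doubly bonded oxygen, O4, and a single bond to the second sulfur, S3, and the drawing fixes the configuration at S1. S3 links S1 to C2. What does C2 bear? Two hydrogens, one of them named H2, and a benzene ring with a trifluoromethyl group at the position opposite C2. The step drawn here, read from left to right, is a syn elimination of a thiosulfinate over five centres, giving a thiocarbonyl compound and a sulfenic acid.

Which bonds change? Take the hydrogen: H2-C2 breaks and H2-O4 forms. Take the link between the two sulfurs: S3-S1 breaks, and the molecule becomes two molecules. In the same step, C2-S3 rises to a double bond and S1-O4 drops to a single bond. Where are the reacting atoms at the saddle point? S1, O4, H2, C2 and S3 form a ring of five atoms there.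

What is new in the products? In `C[S:1][OH:4]`, O4 now bears the former H2 and S1 has a single bond to O4. In `FC(F)(F)c1ccc([CH:2]=[S:3])cc1`, S3 is a terminal sulfur doubly bonded to C2, and C2 now bears one hydrogen beside its ring.

The two barriers told here count from the reactant at its lowest located minimum; in this class one molecule passes through the saddle point; all at B3LYP-D3(BJ)/def2-SVP in the gas phase, the geometries and harmonic frequencies too. Vibrations keep half a quantum each even at absolute zero: the zero-point energy; its change on the way to the saddle point goes into the barrier. The electronic barrier of this step, 14.9 kcal/mol, becomes 11.3 kcal/mol with zero-point energy: the correction amounts to -3.6 kcal/mol. 32 of this class's steps give a median correction of -3.6 kcal/mol; their middle four fifths span -3.7 kcal/mol to -3.3 kcal/mol; the step told here lies inside that range. An estimate for a further step of the class: its electronic barrier with 3.6 kcal/mol taken off, give or take 0.3 kcal/mol; at least four counted steps in five bear that out. 14.9 kcal/mol less 3.6 kcal/mol leaves 11.3 kcal/mol; computed: 11.3 kcal/mol; the gap, 0.0 kcal/mol, lies inside the margin. The def2-SVP basis is too small for the bonds of oxidised sulfur. With the geometries unchanged, a better level, ωB97M-V/def2-TZVP, gives this step an electronic barrier of 25.4 kcal/mol.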